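What sits at the reacting atoms in `CC(C)[C:2]#[CH:4].C1CO[BH:8]O1>>CC(C)[C:2](=[CH2:4])[B:8]1OCCO1`? Start with `[CH:4]#[C:2]C(C)C`: C2 carries an isopropyl group, and C4, at the far end of the triple bond, carries one hydrogen of its own. Now turn to `[BH:8]1OCCO1`. You see a five-membered ring of boron, two oxygens and two methylene groups, and B8 carries, beyond its two ring oxygens, a single hydrogen, H8. The step drawn here, read from left to right, is a hydroboration of an alkyne by a free monomeric borane, boron and hydrogen adding to one side over four centres. Which bonds does that touch? You can read three straight off the drawing: B8-H8 breaks, C2-B8 forms and C4-H8 forms. And what of C2-C4? It is drawn triple in the reactant and double in the product. What is new in `[CH2:4]=[C:2]([B:8]1OCCO1)C(C)C`? C2 now bears the boron ring beside its isopropyl group, and C4 has become a methylene end with two hydrogens, the former H8 among them. On geometries from B3LYP-D3(BJ)/def2-SVP throughout: electronic energies in the gas phase, with barriers from the separated molecules. At B3LYP/def2-SVP this step's barrier is 36.3 kcal/mol, at B3LYP-D3(BJ)/def2-SVP 30.0 kcal/mol: a move by -6.3 kcal/mol. The median move among 126 steps of its class computed alike is -6.3 kcal/mol; the middle eight tenths reach from -8.4 kcal/mol to -5.3 kcal/mol: this step lies inside that span. The B3LYP-D3(BJ)/def2-SVP barrier of a next step computed alike is estimated from its B3LYP/def2-SVP barrier by adding the class's median, and 2.1 kcal/mol is the allowance: among the steps counted the allowance covered eight of ten or more. Left as they are, this step's two barriers are 6.3 kcal/mol apart; once the median is added the distance is 0.0 kcal/mol (the sum: 30.0 kcal/mol): within the allowance. This step is not among the 126 steps counted.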